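`C/[CH:6]=[CH:3]\[CH2:2][O:8]/[CH:9]=[CH:5]/c1ccc(C#N)cc1`

Which bonds change in this ether, in what sequence, and how high is the climb?

A benzene ring bearing a cyano group sits on C5 and a methyl group sits on C6 in the reaction as drawn: `C/[CH:6]=[CH:3]\[CH2:2][O:8]/[CH:9]=[CH:5]/c1ccc(C#N)cc1>>C[C@H:6]([CH:3]=[CH2:2])[C@@H:5](c1ccc(C#N)cc1)[CH:9]=[O:8]`. C5 is doubly bonded to C9, C6 is doubly bonded to C3, and O8 joins C9 to the methylene carbon C2. Now read across the arrow. C5-C6 forms and O8-C2 breaks. C9-O8 rises to a double bond, the carbonyl of the aldehyde group. C2-C3 rises to a double bond. C5-C9 drops to a single bond. C3-C6 drops to a single bond. The methyl group stays on C6 and the benzene ring stays on C5, and on the right both of these carbons are drawn as stereocentres.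

The step drawn here, read from left to right, is a Claisen-type [3,3]-sigmatropic rearrangement of an allyl vinyl or allyl aryl ether, sulfide or amine.

Let us think as a forecaster would with only the structures in hand. The forecaster expected the ring on C5 to stabilize the character developing at that carbon. It reasoned that the cyano group would enhance this effect. The forecaster thought the methyl on C6 would raise the cost of bond formation slightly. It concluded that the barrier should lie somewhat below that of the unsubstituted parent. The forecaster reasoned that the weaker carbon-oxygen bond would break ahead of the new carbon-carbon bond. The forecaster judged that the transition state would be central. The forecaster pictured a single transition state with no intermediate, and it concluded that the path would run in one stage.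

Now to the calculation itself. Here the level is B3LYP-D3(BJ)/def2-SVP in the gas phase, energies are told in electronic energy and a barrier is measured from the minimum at the reactant end of the path, save where something else is named. Bond orders are Wiberg bond orders in the IAO basis. Count the ring first: C2, C3, C6, C5, C9 and O8 are the six reacting atoms, and at the transition state their ring is a chair.

Now watch C5-C6 and O8-C2: once 26% of the stretch of the path in which the bonds change lies behind, the electronic energy at B3LYP-D3(BJ)/def2-SVP in the gas phase has come to 23.0 kcal/mol above the minimum at the reactant end of the path; C5-C6 measures 2.59 Å (bond order 0.13), O8-C2 measures 1.85 Å (0.54).

Where does the transition state lie? The transition state comes at 40% of the stretch of the path in which the bonds change. The blind forecast that the transition state would be central holds: judged by how far the bond changes have come at the transition state, 44% on average (under 40% early, over 60% late), the transition state is central; the per cent of the stretch says where it lies on the way, which is another measure.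

How high is the climb? The calculation gives a barrier that comes to 30.6 kcal/mol above the minimum at the reactant end of the path, in electronic energy at ωB97M-V/def2-TZVP//B3LYP-D3(BJ)/def2-SVP in the gas phase. Beside it stands a barrier that comes to 24.7 kcal/mol above the minimum at the reactant end of the path, in electronic energy at B3LYP-D3(BJ)/def2-SVP in the gas phase. On the height, the blind forecast of 27.0 kcal/mol for the barrier in electronic energy above the minimum at the reactant end of the path at B3LYP-D3(BJ)/def2-SVP in the gas phase turned out 2.3 kcal/mol too high.

Do C5-C6 and O8-C2 change together or one after the other? The blind forecast that O8-C2 would change before C5-C6 along the path holds: along the path C5-C6 lags behind O8-C2. O8-C2 has made half of its change by 31% of the stretch of the path in which the bonds change, and C5-C6 has made half of its change by 62% of that stretch. For the course of the whole path, the blind forecast that the path would run in one stage holds: the path runs in one stage.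

Look once more at C5-C6 and O8-C2: once 96% of the stretch of the path in which the bonds change lies behind, the electronic energy at B3LYP-D3(BJ)/def2-SVP in the gas phase has come to 3.9 kcal/mol above the minimum at the reactant end of the path; C5-C6 measures 1.74 Å (bond order 0.83), O8-C2 measures 2.54 Å (0.03). From the point at 96% of that stretch the energy has 11.2 kcal/mol yet to fall to the minimum at the product end of the path. The whole step comes with a reaction energy of -7.3 kcal/mol between the minima at the two ends of the path, in electronic energy at B3LYP-D3(BJ)/def2-SVP in the gas phase.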